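`C[S@@:8](=O)C1OCCO1.C[C:1](=[O:7])[O:2][OH:4]`

Read off the drawing: S8 of the sulfoxide carries a methyl group, one oxo oxygen and a carbon of a five-membered ring, and that ring carbon bears the two ring oxygens and one hydrogen; in the peracid, C1 carries a methyl group and the doubly bonded O7 and is joined through O2 to O4, the peroxide oxygen that bears H4: `C[S@@:8](=O)C1OCCO1.C[C:1](=[O:7])[O:2][OH:4]>>C[S@@:8](=O)(C1OCCO1)=[O:4].C[C:1]([OH:7])=[O:2]`. The step drawn here, read from left to right, is an oxidation of a sulfoxide to a sulfone by a peracid. The barrier is computed for the neutral sulfoxide and the neutral peracid in the gas phase, so it gives no rate, and this step alone does not show how a sulfoxide compares with its sulfide. Neither molecule has a formal charge as drawn. O4 is the atom to track. It has two bonds in the peracid, O4-O2 and O4-H4, and both break. S8-O4 forms, and H4-O7 forms as well: two bonds lost, two made. On the carbon of the peracid, C1-O7 drops to a single bond and O2-C1 rises to a double bond. New in the products: a second oxo oxygen on S8, which makes the sulfone, and a carboxylic acid group on C1 with O7 as its hydroxyl oxygen. One level throughout, B3LYP-D3(BJ)/def2-SVP, geometries and harmonic frequencies included; 298.15 K, ideal gases at 1 atm each; in this class two molecules meet at the saddle point; each barrier is taken from the separated molecules. Zero-point energy, thermal enthalpy and entropy all change on the way up; the first two changes, and minus the temperature times the third, make the electronic barrier a free energy of activation. The electronic barrier of this step, 4.0 kcal/mol, becomes 15.1 kcal/mol in free energy: the correction amounts to +11.1 kcal/mol. By itself the entropy term is +11.1 kcal/mol: two molecules that moved freely are one unit at the saddle point, and that motion is now vibration. Counted over 53 of the class's steps, the correction has a median of +11.0 kcal/mol; the middle four fifths reach from +10.4 kcal/mol to +11.7 kcal/mol; the step told here lies inside that range. An estimate for a further step of the class: its electronic barrier and 11.0 kcal/mol on top, give or take 0.7 kcal/mol; at least four counted steps in five bear that out. On this step the rule predicts 15.0 kcal/mol, the calculation finds 15.1 kcal/mol, 0.1 kcal/mol away, inside the margin.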